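`C[C:1]1(C)[CH:9]=[CH:3][C:7](c2cccc(C#N)c2)=[CH:2][S:4]1>>C[C:1](C)=[CH:9]/[CH:3]=[C:7](/c1cccc(C#N)c1)[CH:2]=[S:4]`

`CC[C:7]1=[CH:2][S:4][C:1](C)(C)[CH:9]=[CH:3]1>>CC/[C:7]([CH:2]=[S:4])=[CH:3]/[CH:9]=[C:1](C)C`

The two reactions shown share their class: either one, taken from left to right as drawn, is a six-electron ring opening of a 2H-thiopyran, in which the bond from sulfur to the saturated ring carbon breaks, to an open-chain thiocarbonyl compound with a cis middle double bond.

The single change between the two structures is the group on C7: a 3-cyanophenyl ring in the 3-cyanophenyl member, an ethyl group in the ethyl member. The left-hand side of each reaction is a six-membered ring with one sulfur atom. Its atoms run S4, C1, C9, C3, C7, C2 and back to S4; its double bonds are C9-C3 and C7-C2, and C1 is bonded to S4, C9 and two methyl groups. The right-hand side of each reaction is an open chain with the atoms in the sequence C1, C9, C3, C7, C2, S4, with the thiocarbonyl sulfur S4 at one end and C1 at the other.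

Both reactions change the same bonds. S4-C1 breaks, and the ring is gone with it. S4-C2 rises to a double bond, as do C1-C9 and C3-C7. C9-C3 drops to a single bond, as does C7-C2.

On the left-hand side the varied group stands on the ring atom C7, itself an atom whose bonds change. On the right-hand side it stands on the same atom, now doubly bonded to C3 and singly bonded to C2. On both sides C2 lies between C7 and S4, while C3 and C9 lie between C7 and C1.

Only the medium changes; the reaction energies stay electronic and at B3LYP-D3(BJ)/def2-SVP; which member has the lower, that is the more negative, reaction energy is said only for differences above 1.0 kcal/mol; one definition serves both members: right-hand side less left-hand side, taken between the reactant and the product, each at its lowest located minimum; reactants and products keep their gas-phase structures, and the solvent model is applied to these in a single-point calculation.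

Taken in the gas phase, the reaction energy is 13.0 kcal/mol in the 3-cyanophenyl member's case and 10.5 kcal/mol in the ethyl member's; the difference comes to 2.5 kcal/mol, and the lower value belongs to the ethyl member.

In a conductor-like polarizable continuum model of acetonitrile the 3-cyanophenyl member shows a reaction energy of 10.8 kcal/mol, the ethyl member one of 8.4 kcal/mol: a difference of 2.4 kcal/mol, and the ethyl member lies lower.

Run the ethyl member's reaction forwards and the 3-cyanophenyl member's backwards, on paper: the energy of that exchange is the ethyl member's reaction energy less the 3-cyanophenyl member's.

The 3-cyanophenyl member's reaction energy shifts by -2.2 kcal/mol between the gas phase and the conductor-like model of acetonitrile; the ethyl member's shifts by -2.1 kcal/mol; with its sign, the difference is -2.5 kcal/mol before and -2.4 kcal/mol after the change, 0.1 kcal/mol apart.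

The count for this class covers 222 pairs built from 205 reactions: this change of medium shifts a reaction energy by 1.5 kcal/mol and the difference within a pair by 0.6 kcal/mol, median sizes; in eight pairs out of ten the difference changes by at most 1.3 kcal/mol; 181 pairs can be ranked in the gas phase, and in the conductor-like model of acetonitrile the ranking is unchanged in 173, reversed in none and lost, as too close, in 8; that count includes this pair.

Given a further pair from this class, carry the difference in the gas phase over unchanged; eight times out of ten the difference in the conductor-like model of acetonitrile lies within 1.3 kcal/mol of that; the ranking is kept in 173 of 181 ranked pairs; single reaction energies are shifted at least twice as much, 1.5 kcal/mol against 0.6 kcal/mol in the median; the accuracy of the continuum model is not what these counts test.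

This pair: a change of 0.1 kcal/mol in the difference, within the 1.3 kcal/mol that covers eight pairs in ten; the ranking is the same both times: the ethyl member lies lower in the gas phase and in the conductor-like model of acetonitrile.

How often such an estimate holds was counted on some computed cases of the class; for further cases it may hold less often.

The gas-phase reaction energies are better taken from ωB97M-V/def2-TZVP, which on the same geometries gives +19.2 kcal/mol for the 3-cyanophenyl member and +17.5 kcal/mol for the ethyl member.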